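`CC(C)(C)Oc1ccc[c:8](-[c:3]2[n:1][o:4][c:9](=O)[o:2]2)c1`

The benzene ring of the reactant carries two substituents, meta to each other: a tert-butoxy group and, at C8, a five-membered heterocycle attached through its carbon C3. The step as drawn is `CC(C)(C)Oc1ccc[c:8](-[c:3]2[n:1][o:4][c:9](=O)[o:2]2)c1>>CC(C)(C)Oc1ccc[c:8]([N:1]=[C:3]=[O:2])c1.O=[C:9]=[O:4]`. The step drawn here, read from left to right, is a loss of carbon dioxide from a dioxazolone to an isocyanate (the Lossen type).

The five-membered ring runs from C3 through N1, O4, C9 and O2 and back to C3. C3 bears the aryl group through its bond to C8, a double bond to N1 and a single bond to O2. N1 carries no substituent beyond its two ring neighbours, C3 and O4. C9 lies between the two ring oxygens O4 and O2 and bears a carbonyl oxygen outside the ring. The tert-butoxy group stands on a ring carbon separated from C8 by one unsubstituted ring carbon, and none of its bonds changes.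

Three bonds break and one forms. C8-C3 breaks, detaching the aryl group from C3, and the new bond C8-N1 forms, joining the same aryl carbon to the nitrogen. N1-O4 breaks, and C9-O2 breaks, so the five-membered ring opens at two places and no ring remains among these atoms. C3-O2 rises to a double bond. O4-C9 rises to a double bond. C9 leaves with O4 and its carbonyl oxygen as carbon dioxide, a linear molecule with two double bonds at C9. In the isocyanate, N1 now bears the aryl group at C8, and C3 bears only N1 and O2, each through a double bond.

Both barriers are electronic energies in the gas phase, counted from the reactant at its lowest located minimum, on geometries from B3LYP-D3(BJ)/def2-SVP. From B3LYP/def2-SVP to B3LYP-D3(BJ)/def2-SVP this step's barrier goes from 42.1 kcal/mol to 41.9 kcal/mol: by -0.2 kcal/mol. The 132 steps of its class computed alike show -0.3 kcal/mol in the median for that change, eight of ten between -0.5 kcal/mol and -0.1 kcal/mol: this step lies inside that span. For a next step of this class computed alike: add the class's median to the barrier at B3LYP/def2-SVP and allow for 0.2 kcal/mol: so near the sum came to the barrier at B3LYP-D3(BJ)/def2-SVP in eight of ten or more of these steps. On this step itself 42.1 kcal/mol with the median added gives 41.8 kcal/mol, 0.1 kcal/mol from the 41.9 kcal/mol at B3LYP-D3(BJ)/def2-SVP: within that allowance.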